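Notes to self, the step as drawn: `[c:1]1([cH:9][c:6]([cH:7]cc1C(c1n(-c2c(c([nH]c2C(=O)c2ccc(cc2O)CC)Cl)Cl)c(Cl)c(Cl)c1)=O)CC)[O:10][CH2:4][CH:8]=[CH2:3]>>[CH2:4]=[CH:8][CH2:3][C@H:9]1[C:1](C(C(c2n(-c3c(C(c4c(O)cc(cc4)CC)=O)[nH]c(c3Cl)Cl)c(Cl)c(Cl)c2)=O)=C[CH:7]=[C:6]1CC)=[O:10]`.

First thought on seeing the structures: the ring carrying O10 would have to give up part of its aromatic character, and that loss should dominate the cost.

The reaction is the Claisen rearrangement of an allyl aryl ether.

Reading the drawing: O10 sits on the ring carbon C1, and C4 is the methylene end of the allyl chain on O10. C3 is the terminal alkene carbon of that chain. C9 is a ring carbon carrying a hydrogen, bonded to C1 and to C6, and C6 carries an ethyl group. The ring carbon on the other side of C1 carries the ketone carbonyl that links to the dichloropyrrole. One bond forms and one breaks: C3-C9 forms and C4-O10 breaks. As drawn, O10-C1 becomes a double bond, C8-C4 rises to a double bond and C6-C7 rises to a double bond. C1-C9, C9-C6 and C3-C8 each drop to a single bond. In the product, C1 is a ketone carbon and C9 is a tetrahedral centre bearing a hydrogen and the allyl chain.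

The forecaster argued that the gas phase would give no help with the charge separation that develops. It reasoned that the oxygen would take on phenoxide-like character and that the allyl fragment would turn slightly positive. The forecaster thought that the acyl group next to C1 would help the carbon-oxygen cleavage slightly, and that it would also make the ring a poorer nucleophile at C9. The forecaster judged that the ethyl group next to C9 would add slight hindrance and mild donation, and that these effects would largely cancel. The forecaster assumed that the dichloropyrrole framework would be mainly a spectator. The forecaster reasoned from these points to a figure for the barrier.

The forecaster expected C4-O10 to be well stretched at the transition state because a good phenoxide-like leaving group would depart early and the acyl group would favour this. The forecaster expected the forming C3-C9 bond to remain the longer of the two because attack on an aromatic carbon would be reluctant.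

Behind coordinates and energies stands a neural network potential named OrbMol v2. For reading the energies: the scale is gas-phase electronic energy, from the minimum at the start of the path.

For this step the computation gives a 37.4 kcal/mol barrier, and the blind forecast of 36.0 kcal/mol for the barrier turned out 1.4 kcal/mol too low. The step also carries a 10.7 kcal/mol reaction energy, from the first minimum to the last. The barrier comes from a single initial conformer.

Now the breaking bond. The optimised reactant has C4-O10 measuring 1.44 Å in the path's first minimum. The optimised transition state has a C4-O10 separation of 2.06 Å at the saddle point; the guess of 2.12 Å for C4-O10 proved 0.06 Å too long.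

Bond orders are Wiberg values, from GFN2-xTB. For the breaking bond that gives C4-O10 with a bond order of 0.33 at the saddle. On the ring side the picture holds O10-C1 with a bond order of 1.42, C1-C9 with a bond order of 1.20 and C9-C6 with a bond order of 1.23. Across the ring stands C6-C7 with a bond order of 1.55. In the allyl chain the pair is C8-C4 with a bond order of 1.48 and C3-C8 with a bond order of 1.46. Now the forming bond, with C3-C9 with a bond order of 0.36.

The product has C3-C9 at 1.56 Å at the path's product end. The saddle point's geometry has C3-C9 measuring 2.15 Å at the transition state; the guess of 2.35 Å for C3-C9 proved 0.20 Å too long. The potential approximates ωB97M-V with def2-TZVPD. To match DFT on steps of this kind, the energy of the saddle point was lowered by three tenths of a kcal/mol.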